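`[CH2:7]1[N:4]([C@@H:8]2CCCc3c2cccc3)[CH2:1][CH2:3][CH2:6][C@@H:5]1[NH:2]C([C@H](C1CCCCC1)NC(=O)[C@H](C)NC)=O`

We begin with what hangs on the ring: N2, an amide nitrogen, sits on C5, and C8 sits on N4. C8 belongs to a tetralin unit, a ring fused to a benzene ring, while the amide chain from N2 runs out past a cyclohexyl group to a methylamino end. Here is the whole molecule on the board: `[CH2:7]1[N:4]([C@@H:8]2CCCc3c2cccc3)[CH2:1][CH2:3][CH2:6][C@@H:5]1[NH:2]C([C@H](C1CCCCC1)NC(=O)[C@H](C)NC)=O`

The moving part is the ring C5-C7-N4-C1-C3-C6, with N4 as its sole nitrogen and C1, C3, C6 and C7 as its methylene carbons. No bond forms or breaks: this is a piperidine ring leaving its chair. We follow these ring atoms and leave the chain to ride along. OrbMol v2 (a neural network potential) yielded both geometries and energies. We now place the groups on the starting ring. In the chair, N2 on C5 is axial and C8 on N4 is equatorial. Whether this chair is the lower of the two was not computed.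

The forecaster started from the parent ring and took its crest and its twist form as the baseline. It then noticed that, with the tetralinyl group equatorial on N4, the lone pair on N4 was axial and lay on the same face as the axial N2 on C5. The amide hydrogen on N2 could point at that lone pair and form a short internal hydrogen bond, which was taken to matter in the gas phase and to raise both numbers by stabilising the start. Against that, it weighed mild crowding of the axial amide by axial ring hydrogens, which twisting relieved, and it judged that a boat-like shape could keep part of the hydrogen bond. The large group on N4 could stay pseudo-equatorial at little cost, and the remote cyclohexyl-bearing chain mostly followed along, perhaps adding some dispersion contact in a folded form. On balance it saw these effects as nearly cancelling, and it settled on a barrier a touch above the parent value and an endpoint well above the start.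

Now we put the calculation beside that forecast. A chair lies at the start and a boat-like form at the end. The scale is gas-phase electronic energy, from the starting form. Between the two minima we locate a saddle point 11.1 kcal/mol above the start. One initial conformer underlies the barrier. The guess for the barrier, 10.8 kcal/mol, turned out 0.3 kcal/mol too low. The potential approximates ωB97M-V/def2-TZVPD. How puckered is the ring at the top of the climb? At the saddle point the total pucker of the ring comes to 0.58 Å; it is 0.59 Å in the chair and 0.75 Å in the boat-like form. And what does N4 do along the path? In the chair the angle sum at N4 is about 340°, at the transition state 348°, in the boat-like form about 350°. We turn next to the endpoint. The second minimum sits 7.8 kcal/mol above the first. On end minus start the forecaster gave 5.5 kcal/mol, which is 2.3 kcal/mol too low. The last entry on our board is 3.3 kcal/mol for the reverse step. The step stops short of the inverted chair, which was not computed.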